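`COc1cccc([CH2:8][CH2:3][S@+:4](C)[CH2-:2])c1`

In the drawn step, C8 carries a meta-methoxyphenyl ring, and C3 next to it carries the sulfonium sulfur S4, which also bears a methyl group and the methylene carbon C2: `COc1cccc([CH2:8][CH2:3][S@+:4](C)[CH2-:2])c1>>C[S:4][CH3:2].COc1cccc([CH:8]=[CH2:3])c1`.

The step drawn here, read from left to right, is an alpha',beta elimination of a free sulfonium ylide over five centres, the ylide carbon taking the beta hydrogen, giving an alkene and a sulfide.

The single reactant is `[CH2-:2][S@@+:4](C)[CH2:3][CH2:8]c1cccc(OC)c1`, neutral overall as drawn, with a formal positive charge on S4 and a formal negative charge on C2. The five centres are C2, S4, C3, C8 and H8, joined in that order by the bonds of the reactant. C8 carries two hydrogens in the reactant, H8 among them, and one in the alkene. Two molecules stand on the product side. One is dimethyl sulfide, `C[S:4][CH3:2]`, in which C2 has become a methyl group through the new H8-C2 bond. The other is the alkene `[CH2:3]=[CH:8]c1cccc(OC)c1`, a styrene with its methoxy group meta to the vinyl group. On the way to these two molecules, H8-C8 breaks and C3-S4 breaks. C8-C3 rises to a double bond, and this bond is the double bond of the vinyl group. Neither product carries a formal charge: S4 and C2 are both neutral as drawn in dimethyl sulfide.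

For both reaction energies the reactant side's energy is taken off the product side's: a difference between the separate, relaxed molecules of the two sides; energies, geometries and harmonic frequencies alike come from B3LYP-D3(BJ)/def2-SVP, gas phase; throughout this class one molecule becomes two. This step has an electronic reaction energy of -33.4 kcal/mol; with zero-point energy it stands at -34.7 kcal/mol: a correction of -1.3 kcal/mol. Zero-point energy is what vibrations hold even at absolute zero; one molecule ends as two, so some vibrations have turned into free motion, and the product side holds less zero-point energy. Class aside, over 8,144 computed steps in which one molecule becomes two, none larger than 24 non-hydrogen atoms, the corrections centre on a median of -3.8 kcal/mol, with four in five between -5.0 kcal/mol and -2.4 kcal/mol; where no class is known, take 3.8 kcal/mol off the electronic reaction energy and keep a margin of 1.4 kcal/mol. Narrowed to this class (50 counted steps) the median correction is -1.2 kcal/mol and four in five fall between -1.7 kcal/mol and -1.0 kcal/mol; this step's own correction lies inside that range. For a further step of the class: take 1.2 kcal/mol off its electronic reaction energy to obtain the one with zero-point energy; margin 0.5 kcal/mol, as far as that range reaches from the median; such a margin covers the correction alone and says nothing of how accurate either reaction energy is. Here the rule by the count of molecules yields -37.2 kcal/mol and the calculation -34.7 kcal/mol: a gap of 2.5 kcal/mol, outside that rule's margin of 1.4 kcal/mol. By the class's rule the estimate is -33.4 kcal/mol less 1.2 kcal/mol, or -34.6 kcal/mol: a gap of 0.1 kcal/mol to the computed -34.7 kcal/mol, inside that rule's margin of 0.5 kcal/mol; the nearer estimate is the class's.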